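`CN(C)C(=O)[CH2:3][CH2:7][N+:4](C)(C)[O-:5]`

A dimethylamide group sits on C3, joined through its carbonyl carbon, and C3 also bears the hydrogen H3. The neighbouring methylene carbon, C7, is bound to N4, a nitrogen with two methyl groups and a formal positive charge. N4 is in turn bound to O5, an oxygen with a formal negative charge. This reactant is the amine oxide `CN(C)C(=O)CC[N+](C)(C)[O-]`, a single molecule that holds both charges. The step as drawn is `CN(C)C(=O)[CH2:3][CH2:7][N+:4](C)(C)[O-:5]>>CN(C)C(=O)[CH:3]=[CH2:7].C[N:4](C)[OH:5]`. As drawn, from left to right, this step is a Cope elimination. Two molecules stand on the product side: the unsaturated amide `[CH2:7]=[CH:3]C(=O)N(C)C` and the hydroxylamine `C[N:4](C)[OH:5]`. The H3-C3 bond is lost and the H3-O5 bond forms, so the hydrogen that stood on carbon in the reactant stands on oxygen in the hydroxylamine. The C7-N4 bond breaks, and this separates the nitrogen and its oxygen from the carbon chain. C3-C7 rises to a double bond, which gives the amide a methylene end at C7. With the C7-N4 bond gone, N4 is an uncharged amine nitrogen, and O5, bearing H3, is an uncharged hydroxyl oxygen. Everything here is at B3LYP-D3(BJ)/def2-SVP in the gas phase, the geometries and harmonic frequencies too; each reaction energy is the difference between the separate, relaxed molecules of the two sides: what the product side has, less what the reactant side has; the class is one in which one molecule becomes two; free energies are for ideal gases at 298.15 K, each species at 1 atm. The electronic reaction energy of this step, 10.7 kcal/mol, becomes -6.4 kcal/mol in free energy: the correction amounts to -17.1 kcal/mol. -14.2 kcal/mol is the entropy term by itself: splitting one molecule into two trades vibration for translation and rotation; the rest of the correction, -2.9 kcal/mol, is zero-point energy and thermal enthalpy. Leaving the class aside and counting all 8,144 computed steps in which one molecule becomes two, none larger than 24 non-hydrogen atoms, the corrections have their median at -15.1 kcal/mol; -17.1 kcal/mol to -13.3 kcal/mol holds four in five; so a step of no known class is estimated by its electronic reaction energy less 15.1 kcal/mol, with 2.0 kcal/mol as the margin. The margin is too narrow for some kinds of splitting, though, which take off about 18 kcal/mol. The 66 steps counted for this class have their median correction at -17.1 kcal/mol, and four in five of the corrections lie between -18.4 kcal/mol and -16.2 kcal/mol; this step's own correction lies inside that range. The class's rule gives a further step's reaction energy in free energy as its electronic reaction energy less 17.1 kcal/mol, give or take 1.3 kcal/mol, as far as that range reaches from the median; neither margin says how accurate a reaction energy is at this level: each measures the spread of the correction. Worked on this step, the rule by the count of molecules gives -4.4 kcal/mol; computed: -6.4 kcal/mol; 2.0 kcal/mol apart, inside the count's margin of 2.0 kcal/mol. With the class's median, 10.7 kcal/mol less 17.1 kcal/mol, the estimate for this step, -6.4 kcal/mol, meets the computed value to the tenth; here the class's rule comes nearer.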